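`Cl[c:2]1o[cH:9][cH:8][cH:7]1.FC(F)C[CH:4]=[O:1]`

We start at the board with C4 and O1 of the aldehyde `FC(F)C[CH:4]=[O:1]`, and with C2 and C9 of the ring in `Cl[c:2]1o[cH:9][cH:8][cH:7]1`: two bonds have to form between these four atoms, and C4-O1 drops to a single bond. Around the furan ring, C7-C8 rises to a double bond, and C2-C7 and C8-C9 each drop to a single bond. C2 carries the chlorine, C9 carries a hydrogen, and the ring oxygen stands between them.

Here we meet a fork. In one pairing, C2-C4 forms and C9-O1 forms, as drawn in `Cl[c:2]1o[cH:9][cH:8][cH:7]1.FC(F)C[CH:4]=[O:1]>>FC(F)C[C@@H:4]1[C@:2]2(Cl)O[C@@H:9]([CH:8]=[CH:7]2)[O:1]1`; we call this pairing ortho. In the other, C9-C4 forms and C2-O1 forms, as drawn in `Cl[c:2]1o[cH:9][cH:8][cH:7]1.FC(F)C[CH:4]=[O:1]>>FC(F)C[C@H:4]1[C@H:9]2O[C@:2](Cl)([CH:7]=[CH:8]2)[O:1]1`; we call this one meta. Let us read the two drawings side by side. The difluoroethyl group stays on C4 in both. Each product has a new five-membered ring made of C2, C4, O1, C9 and the old ring oxygen. In the ortho product, the chlorine-bearing C2 is bonded to C4; in the meta product, it is bonded to O1.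

Each pairing then comes in an exo and an endo form, which gives us four paths: exo ortho, exo meta, endo meta and endo ortho. In each of them the reacting atoms form a ring of six atoms at the transition state. So we have three questions on the board. How far has each new bond come at each transition state? How high is each barrier? Can the calculation tell the paths apart?

For the bond changes, bond orders are Wiberg bond orders in the IAO basis, at B3LYP-D3(BJ)/def2-SVP. For the heights, energies are given in electronic energy at ωB97M-V/def2-TZVP//B3LYP-D3(BJ)/def2-SVP in the gas phase and a barrier is counted from the separated molecules, unless something else is named.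

Take the exo ortho path: C2-C4 has made 58% of its change in bond order at the transition state of the exo ortho path, and C9-O1 has made 40% of its change in bond order. This path has a barrier of 22.7 kcal/mol in electronic energy above the separated molecules at ωB97M-V/def2-TZVP//B3LYP-D3(BJ)/def2-SVP in the gas phase on the exo ortho path.

Now we move to the exo meta path: C9-C4 has made 63% of its change in bond order at the transition state of the exo meta path, and C2-O1 has made 35% of its change in bond order. The calculation gives this path a barrier of 21.9 kcal/mol in electronic energy above the separated molecules at ωB97M-V/def2-TZVP//B3LYP-D3(BJ)/def2-SVP in the gas phase on the exo meta path.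

Next comes the endo meta path: C9-C4 has made 66% of its change in bond order at the transition state of the endo meta path, and C2-O1 has made 36% of its change in bond order. Here we find a barrier of 23.3 kcal/mol in electronic energy above the separated molecules at ωB97M-V/def2-TZVP//B3LYP-D3(BJ)/def2-SVP in the gas phase on the endo meta path.

That leaves the endo ortho path: C2-C4 has made 62% of its change in bond order at the transition state of the endo ortho path, and C9-O1 has made 40% of its change in bond order. It shows a barrier of 22.9 kcal/mol in electronic energy above the separated molecules at ωB97M-V/def2-TZVP//B3LYP-D3(BJ)/def2-SVP in the gas phase on the endo ortho path.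

Let us put the four barriers together. Across the series we have a range of 1.4 kcal/mol between the lowest and the highest value of the barrier in electronic energy above the separated molecules at ωB97M-V/def2-TZVP//B3LYP-D3(BJ)/def2-SVP in the gas phase in the series. Looking at the two exo paths, the barrier in electronic energy above the separated molecules at ωB97M-V/def2-TZVP//B3LYP-D3(BJ)/def2-SVP in the gas phase of the exo ortho path and that of the exo meta path lie 0.8 kcal/mol apart, which counts as about the same. The exo meta path and the exo ortho path lie too close to name a winner. Within the meta pairing, the barrier in electronic energy above the separated molecules at ωB97M-V/def2-TZVP//B3LYP-D3(BJ)/def2-SVP in the gas phase on the exo meta path, 21.9 kcal/mol, is lower than that on the endo meta path, 23.3 kcal/mol. Within the ortho pairing, the barrier in electronic energy above the separated molecules at ωB97M-V/def2-TZVP//B3LYP-D3(BJ)/def2-SVP in the gas phase on the exo ortho path, 22.7 kcal/mol, and that on the endo ortho path, 22.9 kcal/mol, are about the same.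

What sets the transition states apart? We ask where they stand on their paths. The transition state is central in all four paths. And how evenly do the two new bonds advance? In rising order of the synchronicity at the transition state: the endo meta path, 0.70, and the exo meta path, 0.71, about the same; the endo ortho path, 0.78, and the exo ortho path, 0.81, about the same. Turning to the meta pairing, at the transition state of the endo meta path, C2-O1 is less advanced than C9-C4, and at the transition state of the exo meta path, C2-O1 is less advanced than C9-C4. For the remaining endo form, C2-C4 is further along than C9-O1 at the transition state of the endo ortho path.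

And what of the products on each path? In rising order of the reaction energy in electronic energy between the separate, relaxed molecules of the two sides at ωB97M-V/def2-TZVP//B3LYP-D3(BJ)/def2-SVP in the gas phase: the exo ortho path, -3.5 kcal/mol, and the exo meta path, -3.0 kcal/mol, and the endo ortho path, -2.9 kcal/mol, and the endo meta path, -2.8 kcal/mol, about the same.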